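Start with what is drawn: `COC(=O)Oc1cccc[c:4]1[O:5]/[C:1](C)=[N:2]/C>>COC(=O)Oc1cccc[c:4]1[N:2](C)[C:1](C)=[O:5]`. On the left, the benzene ring carries two oxygens on neighbouring carbons. The ring carbon C4 holds O5, and O5 leads to C1, which carries a methyl group and is double-bonded to N2. N2 carries a methyl group of its own. The ring carbon next to C4 holds the methyl carbonate group through its own oxygen, and that whole group stands unchanged on the right. C4 bears no hydrogen on either side of the arrow: it holds O5 on the left and N2 on the right.

The step drawn here, read from left to right, is a Chapman rearrangement.

Set the two sides next to each other and the change is plain. C4-N2 forms and C4-O5 breaks, so the ring moves from oxygen to nitrogen. O5-C1 rises to a double bond and C1-N2 drops to a single bond in the same step. On the right, N2 holds three carbons, C1, C4 and its methyl carbon, and O5 sits on C1 alone as a carbonyl oxygen. The methyl groups on C1 and N2 stay where they are.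

What the drawing leaves open is the path between those two ends, and the calculation supplies it. What follows is electronic energy at B3LYP-D3(BJ)/def2-SVP in the gas phase wherever nothing else is named, with each barrier counted from the minimum at the reactant end of the path. Bond orders are Wiberg bond orders in the IAO basis. The path runs in one stage.

The atoms to watch are N2 and O5, each measured from C4: in the calculation, 4% into the stretch of the path in which the bonds change, the electronic energy at B3LYP-D3(BJ)/def2-SVP in the gas phase stands at 20.2 kcal/mol above the minimum at the reactant end of the path; C4-N2 is 2.20 Å long (bond order 0.07), C4-O5 is 1.42 Å long (0.94).

Where does the transition state lie? The transition state comes at 48% of the stretch of the path in which the bonds change, and judged by how far the bond changes have come, the transition state is central.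

What do C4-N2 and C4-O5 look like there? On the computed path, 48% into the stretch of the path in which the bonds change, the electronic energy at B3LYP-D3(BJ)/def2-SVP in the gas phase stands at 39.7 kcal/mol above the minimum at the reactant end of the path; C4-N2 is 1.80 Å long (bond order 0.53), C4-O5 is 1.67 Å long (0.60).

How high is that climb? The calculation gives a 39.7 kcal/mol barrier in electronic energy above the minimum at the reactant end of the path at B3LYP-D3(BJ)/def2-SVP in the gas phase. Beside it stands a 40.1 kcal/mol barrier in electronic energy above the minimum at the reactant end of the path at ωB97M-V/def2-TZVP//B3LYP-D3(BJ)/def2-SVP in the gas phase.

Now back to C4-N2 and C4-O5 beyond the transition state: by the calculation, 96% into the stretch of the path in which the bonds change, the electronic energy at B3LYP-D3(BJ)/def2-SVP in the gas phase stands at 6.6 kcal/mol above the minimum at the reactant end of the path; C4-N2 is 1.49 Å long (bond order 0.94), C4-O5 is 2.16 Å long (0.07).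

The point at 96% of that stretch is not the path's end: its energy stands 25.0 kcal/mol above the minimum at the product end of the path. The step has a -18.4 kcal/mol reaction energy in electronic energy between the minima at the two ends of the path at B3LYP-D3(BJ)/def2-SVP in the gas phase.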